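At the reactant end of the path, before any bond has started to change, two ketenes stand as separate molecules: `CCC(C)=[C:4]=[O:2].O=[C:6]=[CH:3]Br>>CC/C(C)=[C:4]1/[O:2][C:6](=O)[C@@H:3]1Br`. As drawn, from left to right, this step is a [2+2] cycloaddition of two ketenes to a 4-alkylidene beta-lactone (the diketene type).

In `CCC(C)=[C:4]=[O:2]` the ketene unit runs from O2 through C4 to an unlabelled carbon, and that carbon carries an ethyl group and a methyl group. C4 itself carries no substituent: its two double bonds go to O2 and to the carbon with the two alkyl groups. In `O=[C:6]=[CH:3]Br` the ketene unit runs from an unlabelled oxygen through C6 to C3. C3 is the substituted end of this molecule and carries one bromine atom and one hydrogen atom, while C6 has double bonds to the unlabelled oxygen and to C3.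

Two bonds form in this step, and each joins one ketene to the other. The new bond C3-C4 links the carbon bearing bromine to the carbonyl carbon of the dialkyl ketene. The new bond C6-O2 links the carbonyl carbon of the bromine-bearing ketene to the oxygen of the dialkyl ketene. Nothing breaks outright as drawn: C3-C6 drops to a single bond, and C4-O2 drops to a single bond. The remaining double bonds stay as drawn, one from C4 to the carbon with the ethyl and methyl groups, the other from C6 to the unlabelled oxygen.

The product `CC/C(C)=[C:4]1/[O:2][C:6](=O)[C@@H:3]1Br` holds a four-membered ring. Its ring atoms, in order, are C4, O2, C6 and C3. C4 is the ring carbon with the exocyclic double bond, and the far end of that double bond carries the ethyl and methyl groups. O2 is the ring oxygen, placed between C4 and C6. C6 bears the unlabelled oxygen as a carbonyl group, and with O2 it forms the ester linkage of the lactone. C3 lies between C6 and C4 and keeps its bromine and its hydrogen, and it is drawn as a stereocentre. Of the four reacting atoms, C3 is the one with a substituent directly on it, whereas the two alkyl groups stand one atom away from C4.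

How far a bond has come means the share that it has made of its change in Wiberg bond order between the path's two ends; energies are electronic, at B3LYP-D3(BJ)/def2-SVP, in the gas phase, counted from the complex of the two partners. The step has a barrier of 22.9 kcal/mol and a reaction energy of -30.9 kcal/mol. The saddle point in numbers: C3-C4 1.96 Å (bond order 0.43) and C6-O2 2.17 Å (bond order 0.19). At the saddle point the two forming bonds have come 30% of their way on the mean; its class, 251 steps computed alike, has a median of 33%, with eight of ten from 26% to 44%: this step lies inside that span. These steps split at their median reaction energy, -30.8 kcal/mol: the more downhill half has its saddle points at a median of 28%, the other half at 39%: in this class the bonds have come less far at the saddle points of the more downhill steps; this step is of the more downhill half. Its class beside two others computed alike, in the order of their median reaction energies; each gives that median and the median of how far the bonds have come at the saddle points: 3,848 steps of the kind a Diels-Alder reaction: -34.9 kcal/mol, 35%; this step's own class, 251 steps: -30.8 kcal/mol, 33%; 128 steps of the kind a loss of dihydrogen from a five-membered ring (a 1,4-elimination across the ring): +10.1 kcal/mol, 47%. Of every 100 steps of this step's class 97 have the bond in C3-C4's place further along at the saddle point, 0 the one in C6-O2's place, and in 3 the two are level or no call can be made; in this step C3-C4 is the further along.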